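The forecaster thought first of the siloxy group when it saw `CO[C:1]1=[CH:2][C@H:9](O[Si](C)(C)C)[C:4]1=O>>CO[C:1](/[CH:2]=[CH:9]/O[Si](C)(C)C)=[C:4]=O`. The step drawn here, read from left to right, is an electrocyclic ring opening of a cyclobutenone to a vinylketene. The ring holds four carbons: C1 carries the methoxy group, C2 carries one hydrogen, C9 carries the siloxy group and one hydrogen, and C4 is the carbonyl carbon. C4-C9 breaks. In the drawn product C4-C1 rises to a double bond and C2-C9 rises to a double bond, while C1-C2 drops to a single bond, which leaves C4 as the middle carbon of the ketene. The drawing leaves three questions open: how high the barrier stands, how long C4-C9 is at the saddle point, and where that saddle point lies between the two ends of the path.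

The forecaster reasoned that the siloxy group on C9 would rotate outward as the bond stretched. It reasoned that the lone pair of the oxygen would then overlap with the end of the breaking bond, and that this overlap would lower the barrier. The methoxy group on C1 was thought to donate into the ring double bond and to ease the way to the ketene. The forecaster concluded that the free energy barrier should stand under that of a cyclobutenone without donors. At the transition state C4-C9 should be stretched a good deal and should still be far from broken. The forecaster pictured that bond roughly midway between its length in the ring and a separated pair of carbons; it judged the transition state central on that ground.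

Now to the calculation, where the level is ωB97M-V/def2-TZVP//B3LYP-D3(BJ)/def2-SVP in the gas phase and the energies are given in free energy (harmonic, 1 atm), unless something else is named; a barrier is counted from the reactant at its lowest located minimum. The ring opening of `COC1=C[C@H](O[Si](C)(C)C)C1=O` has a barrier in free energy (harmonic, 1 atm) above the reactant at its lowest located minimum at ωB97M-V/def2-TZVP//B3LYP-D3(BJ)/def2-SVP in the gas phase that comes to 28.4 kcal/mol. The blind forecast of 24.0 kcal/mol for the barrier in free energy (harmonic, 1 atm) above the reactant at its lowest located minimum at ωB97M-V/def2-TZVP//B3LYP-D3(BJ)/def2-SVP in the gas phase lies 4.4 kcal/mol under the calculated value. For the whole step from `COC1=C[C@H](O[Si](C)(C)C)C1=O` to `COC(=C=O)/C=C/O[Si](C)(C)C` the calculation has a reaction energy of 10.2 kcal/mol in free energy (harmonic, 1 atm) between the separate, relaxed molecules of the two sides at ωB97M-V/def2-TZVP//B3LYP-D3(BJ)/def2-SVP in the gas phase.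

The breaking bond comes next. The optimised ring has a C4-C9 distance of 1.57 Å at the reactant end of the path, and the saddle point has a C4-C9 distance of 2.18 Å at the transition state. The forecast of 2.12 Å for C4-C9 is 0.06 Å shorter than the calculated value and counts as a hit. The path runs in one stage.

For the electronic side of the change, bond orders are Wiberg bond orders in the IAO basis and charges are IAO charges, at B3LYP-D3(BJ)/def2-SVP. At the carbonyl end of the breaking bond the calculation places 0.32 e on C4 at the reactant end of the path and 0.27 e on C4 at the transition state. At the siloxy end it places 0.06 e on C9 at the reactant end of the path and 0.04 e on C9 at the transition state. The saddle point carries a C4-C9 bond order of 0.36, a C4-C1 bond order of 1.29 and a C2-C9 bond order of 1.32. Beside these stands a C1-C2 bond order of 1.34. C4-C9 has made 63% of its change in bond order. As to where the saddle point lies on the path, the blind forecast that the transition state would be central does not hold: this is a late transition state.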